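Bonds to make and break, as drawn in `CC[S:5]([CH2:3][CH3:2])=[N:7]C(=O)C(F)F>>[CH2:2]=[CH2:3].CC[S:5][NH:7]C(=O)C(F)F`: H2-N7 forms, while H2-C2 and C3-S5 break. As drawn, from left to right, this step is a syn elimination of a sulfilimine over five centres, the nitrogen taking the beta hydrogen, giving an alkene and a sulfenamide. The left side is one molecule, the sulfilimine `CC[S:5]([CH2:3][CH3:2])=[N:7]C(=O)C(F)F`. Its sulfur, S5, carries three partners: an unlabelled ethyl group, a second ethyl group attached through C3, and N7, joined to sulfur by a double bond. In that second ethyl group C3 is a methylene carbon and C2 the methyl end, with H2 as one of its three hydrogens. N7 has no hydrogen on the left; its other partner is the carbonyl carbon of a difluoroacetyl group, whose other carbon bears two fluorines and one hydrogen. The right side is two separate molecules. One is the alkene `[CH2:2]=[CH2:3]`, ethene, built from C2 and C3 alone. C2-C3 rises to a double bond, and each of the two carbons carries two hydrogens. The other is the sulfenamide `CC[S:5][NH:7]C(=O)C(F)F`. There S5 has the unlabelled ethyl group and N7, the sulfur-nitrogen bond is drawn single, and N7 carries the former H2 and the difluoroacetyl group. One set of geometries, optimised at B3LYP-D3(BJ)/def2-SVP, serves both levels; the comparison is of electronic energies in the gas phase; by reaction energy is meant the difference between the separate, relaxed molecules of the two sides. This step's reaction energy is -1.3 kcal/mol at B3LYP-D3(BJ)/def2-SVP and 4.0 kcal/mol at ωB97M-V/def2-TZVP, a shift of +5.3 kcal/mol; so the reaction energy changes sign with the level. Over 95 counted steps of this class, the median shift is +4.6 kcal/mol, with eight of ten between +3.8 kcal/mol and +5.8 kcal/mol; this step, one of those counted, lies inside that span. On a further step of the class, its reaction energy at B3LYP-D3(BJ)/def2-SVP plus 4.6 kcal/mol stands for the one at ωB97M-V/def2-TZVP, usually to within 1.2 kcal/mol, that span's farthest reach from its median; the margin tells how well the one level can stand in for the other in this class, not how accurate either is. For this step the rule yields -1.3 kcal/mol plus 4.6 kcal/mol, that is 3.3 kcal/mol, against 4.0 kcal/mol at ωB97M-V/def2-TZVP; the two values lie 0.7 kcal/mol apart, inside the margin; without the median shift the two values lie 5.3 kcal/mol apart.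

How often such an estimate holds was counted on some computed cases of the class; for further cases it may hold less often.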